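The bonds to be made in `[N-:4]=[N+:7]=[O:8].Brc1ccc(C[C:2]#[CH:3])cc1>>Brc1ccc(C[c:2]2[o:8][n:7][n:4][cH:3]2)cc1` are O8-C2 and N4-C3. No bond is drawn as breaking outright. The step drawn here, read from left to right, is a 1,3-dipolar cycloaddition of nitrous oxide to an alkyne. Nitrous oxide, `[N-:4]=[N+:7]=[O:8]`, is a chain of three atoms: N4 at one end with a negative formal charge, N7 in the middle with a positive formal charge, and O8 at the other end. N4 and O8 each hold a double bond to N7. The alkyne, `Brc1ccc(C[C:2]#[CH:3])cc1`, has its triple bond between C2 and C3. C3 is the terminal carbon and bears one hydrogen. C2 bears a methylene group, and that methylene leads to a benzene ring with bromine on the opposite ring position. The product, `Brc1ccc(C[c:2]2[cH:3][n:4][n:7][o:8]2)cc1`, holds a new five-membered ring of C2, O8, N7, N4 and C3, with no formal charges left. C2 now bears O8 beside its methylene group, and C3 bears N4 beside its hydrogen. O8-N7 drops to a single bond, and C2-C3 is no longer a triple bond. Counted from the separated molecules: electronic energies, gas phase, geometries from B3LYP-D3(BJ)/def2-SVP throughout. This step's barrier reads 22.0 kcal/mol at B3LYP-D3(BJ)/def2-SVP and 25.1 kcal/mol at B3LYP-D3(BJ)/def2-TZVP, a move by +3.1 kcal/mol. The moves of 119 steps computed alike in its class have the median +3.2 kcal/mol; between +2.9 kcal/mol and +3.5 kcal/mol fall eight of ten moves: this step lies inside that span. For a next step of this class computed alike, add the class's median to its barrier at B3LYP-D3(BJ)/def2-SVP and allow 0.3 kcal/mol either way for the barrier at B3LYP-D3(BJ)/def2-TZVP: no fewer than eight of ten counted steps lay within the allowance. This step's own barriers, 22.0 kcal/mol at B3LYP-D3(BJ)/def2-SVP and 25.1 kcal/mol at B3LYP-D3(BJ)/def2-TZVP, differ by 3.1 kcal/mol; the sum comes to 25.2 kcal/mol with the median, 0.1 kcal/mol away: within the allowance. This step belongs to the 119 steps counted.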